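`Br[C:8]([CH:5]=[CH2:3])=[CH2:1].FC[CH:9]=[O:4]`

What happens to the barrier of this ring closure when the bromine on C8 is replaced by a trifluoromethyl group?

Good question, and we can begin with the drawing alone. The bromo member is `Br[C:8]([CH:5]=[CH2:3])=[CH2:1].FC[CH:9]=[O:4]>>FC[C@@H:9]1[CH2:3][CH:5]=[C:8](Br)[CH2:1][O:4]1`. The trifluoromethyl member is the same reaction with `[CH2:3]=[CH:5][C:8](=[CH2:1])C(F)(F)F` in the place of `[CH2:3]=[CH:5][C:8](=[CH2:1])Br`, and the partner is `[O:4]=[CH:9]CF` both times. The aldehyde carbon C9 carries the fluoromethyl group, and O4 is doubly bonded to it. The changed group stands on C8. C8 is joined to C1 and C5, and it is no end of a forming bond. Its neighbour C1 is an end of one. Two bonds form, C3-C9 and C1-O4, and the product is a ring of six atoms. C5-C8 rises to a double bond, while C3-C5, C8-C1 and C9-O4 each drop to a single bond. The change, then, sits right beside a reacting atom.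

What would one guess from that alone? The forecaster reasoned that the aldehyde would be a good acceptor and that the donor ability of the diene would govern the reaction. It reasoned that bromine would withdraw density and give some back from its lone pairs. It reasoned that the trifluoromethyl group would only pull density out of the diene and leave C1 less able to attack the oxygen. The forecaster concluded that the bromo member should have the lower barrier, and it guessed a size for the gap.

Unless something else is named, an energy here is an electronic energy at ωB97M-V/def2-TZVP on geometries from B3LYP-D3(BJ)/def2-SVP in the gas phase and a barrier is counted from the separated molecules. The members are compared by their exo transition states, and the endo ones are left out. On the ranking of the two members, the blind forecast that the bromo member would have the lower barrier does not hold: the barrier in electronic energy above the separated molecules at ωB97M-V/def2-TZVP//B3LYP-D3(BJ)/def2-SVP in the gas phase for the bromo member, 25.3 kcal/mol, is higher than that for the trifluoromethyl member, 22.7 kcal/mol. The blind forecast of 2.5 kcal/mol for the gap by which the bromo member would lie below the other, both barriers taken in electronic energy above the separated molecules at ωB97M-V/def2-TZVP//B3LYP-D3(BJ)/def2-SVP in the gas phase, came out 5.1 kcal/mol too large. In the calculation, the barrier in electronic energy above the separated molecules at ωB97M-V/def2-TZVP//B3LYP-D3(BJ)/def2-SVP in the gas phase of the trifluoromethyl member lies 2.6 kcal/mol below that of the bromo member.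

Now go to the two transition states. Two yardsticks help here: bond orders are Wiberg bond orders in the IAO basis and charges are IAO charges, at B3LYP-D3(BJ)/def2-SVP. Take C1-O4 beside the changed group, then C3-C9, and then the charges on the atoms they join. For these two bonds and their four atoms, the two members are about the same in the mean share of their change in bond order that the two forming bonds have made, the charge on C3, the charge on C1, the charge on C9, the charge on O4 and the synchronicity, all at the transition state. Along the path, the transition state is central in both members.

Next, look at where the step ends: the reaction energy in electronic energy between the separate, relaxed molecules of the two sides at ωB97M-V/def2-TZVP//B3LYP-D3(BJ)/def2-SVP in the gas phase for the bromo member, -30.8 kcal/mol, is higher than that for the trifluoromethyl member, -32.2 kcal/mol. For a second look at the two barriers, the barrier in electronic energy above the separated molecules at B3LYP-D3(BJ)/def2-SVP in the gas phase for the bromo member, 19.2 kcal/mol, is higher than that for the trifluoromethyl member, 16.9 kcal/mol.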